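The bonds to be made and broken in `COC(OC)[C@@H:6](C)[c:3]1[n:7][o:2][c:8](=O)[o:9]1>>COC(OC)[C@@H:6](C)[N:7]=[C:3]=[O:9].O=[C:8]=[O:2]` are these: C6-N7 forms, and C6-C3, N7-O2 and C8-O9 break. The starting material is built on a five-membered ring of two carbons, two oxygens and one nitrogen. Read round the ring, the atoms run C3, N7, O2, C8, O9 and back to C3. C8 carries a carbonyl oxygen outside the ring, while N7, O2 and O9 carry no substituents. C3 bears the one side chain, and its point of attachment is the saturated carbon C6. C6 is a stereocentre with three groups of its own: one hydrogen, a methyl group, and a carbon that holds two methoxy groups and a hydrogen, which makes that end of the chain a dimethyl acetal. The ring comes apart into two molecules. One is an isocyanate, in which N7 now carries the saturated carbon, C3 is the middle carbon between N7 and O9, and C3-O9 rises to a double bond. The other is carbon dioxide: O2-C8 rises to a double bond, and C8 holds O2 and its old carbonyl oxygen.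

49 reactions that we have computed ourselves make up a card (the numbers of one class's reactions, counted together) of this reaction's class: each is, as drawn, a loss of carbon dioxide from a dioxazolone to an isocyanate (the Lossen type); these reactions all start from 3-methyl-1,4,2-dioxazol-5-one, or a 1,4,2-dioxazol-5-one whose position 3 is bound to a saturated CH group or a saturated carbon without hydrogen. A barrier counts from the minimum at the reactant end of the path; all energies are electronic, at ωB97M-V/def2-TZVP//B3LYP-D3(BJ)/def2-SVP in the gas phase. Half of the card's barriers lie under 41.8 kcal/mol, half over it; the middle eight tenths reach from 40.3 kcal/mol to 44.0 kcal/mol. The card's test on itself: each member is left out in turn and given the median of the others; the mean absolute error is 1.5 kcal/mol, and 80% of the estimates lie within two kcal/mol. For this reaction, left out of the count, the card says 41.6 kcal/mol. This reaction's calculated barrier is 41.9 kcal/mol. Among the card's barriers this one lies inside the span that holds eight of ten. The estimate missed by 0.3 kcal/mol, too low; that is smaller than the card's mean error of 1.5 kcal/mol. At the saddle point, in eight of ten of the card's reactions C6-N7 measures between 2.22 Å and 2.30 Å; the card's estimate is 2.25 Å, the calculated length 2.21 Å; in eight of ten of the card's reactions C6-C3 measures between 1.57 Å and 1.63 Å; the card's estimate is 1.59 Å, the calculated length 1.57 Å; in eight of ten of the card's reactions N7-O2 measures between 1.91 Å and 1.96 Å; the card's estimate is 1.94 Å, the calculated length 1.93 Å; in eight of ten of the card's reactions C8-O9 measures between 2.13 Å and 2.20 Å; the card's estimate is 2.17 Å, the calculated length 2.19 Å.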